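In `COC(=O)[C:6]#[N+:4][N-:5]C.C=[C:9]=[CH2:3]>>C=[C:9]1[N:5](C)[N:4]=[C:6](C(=O)OC)[CH2:3]1` two bonds have to be made, C6-C3 and N5-C9, and none is broken outright. As drawn, from left to right, this step is a 1,3-dipolar cycloaddition of a nitrile imine to an alkene. The nitrile imine is `C[N-:5][N+:4]#[C:6]C(=O)OC`. Its carbon end, C6, carries a methyl ester group and is joined by a drawn triple bond to N4, which bears the formal positive charge. N4 is singly bonded to N5, the nitrogen end, which bears the formal negative charge and a methyl group. The alkene is allene, `C=[C:9]=[CH2:3]`, a chain of three carbons joined by two cumulated double bonds. Its central atom C9 stands between the methylene end C3 and a second methylene end that has no label. The double bond that reacts is C3-C9, which drops to a single bond; the double bond from C9 to the unlabelled methylene stands in the product as it stands in allene. C6-N4 is drawn as a double bond in the product. As drawn, the terminal carbon C3 of allene meets the carbon end of the nitrile imine, and the central carbon C9 meets its nitrogen end. At the saddle point the reacting atoms C6, N4, N5, C9 and C3 form a ring of five atoms. The product `C=[C:9]1[CH2:3][C:6](C(=O)OC)=[N:4][N:5]1C` is neutral and holds a new five-membered ring: C3 is now a ring methylene between C6 and C9, C9 bears an exocyclic methylene, N5 bears its methyl group, and C6 bears the ester group. On geometries from B3LYP-D3(BJ)/def2-SVP throughout: electronic energies in the gas phase, with barriers from the separated molecules. This step's barrier is 4.9 kcal/mol at B3LYP-D3(BJ)/def2-SVP and 8.2 kcal/mol at B3LYP-D3(BJ)/def2-TZVP: it moves by +3.3 kcal/mol. Eight of ten of the 175 steps of its class computed alike show a move between +2.1 kcal/mol and +3.9 kcal/mol, with a median of +2.6 kcal/mol: this step lies inside that span. In eight of ten or more of these steps the class's median, added to the barrier at B3LYP-D3(BJ)/def2-SVP, gave the barrier at B3LYP-D3(BJ)/def2-TZVP to within 1.3 kcal/mol: on a next step of the class computed alike allow for that much. For this step too the sum came within the allowance: 7.5 kcal/mol, 0.7 kcal/mol from its barrier at B3LYP-D3(BJ)/def2-TZVP; without the median added the miss is 3.3 kcal/mol; this step is itself among the 175 steps counted.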